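`C[S@@:7](=[O:9])[CH2:6]/[CH:5]=[CH:4]/c1ccc(Br)cc1`

Let us draw on the board the ring that the reacting atoms form at the saddle point, five atoms in all, C4, C5, C6, S7 and O9, and beside it the whole step: `C[S@@:7](=[O:9])[CH2:6]/[CH:5]=[CH:4]/c1ccc(Br)cc1>>C[S:7][O:9][C@H:4](c1ccc(Br)cc1)[CH:5]=[CH2:6]`. On the left, S7 carries a methyl group, O9 as a doubly bonded oxygen, and the methylene carbon C6. That carbon is joined to C5, C5 shares a double bond with C4, and C4 carries the bromophenyl ring. On the right, O9 sits on C4 and the sulfur has lost its link to carbon C6. So we read two drawn changes: C4-O9 forms and C6-S7 breaks. The rest of the drawing shifts with them. C5-C6 rises to a double bond, C4-C5 drops to a single bond, and S7-O9 drops to a single bond. As drawn, from left to right, this step is a [2,3]-sigmatropic rearrangement of an allylic sulfoxide or selenoxide (the Mislow-Evans type).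

The saddle point and the minima on both sides are optimised at B3LYP-D3(BJ)/def2-SVP, and every further level is a single point on those structures. What, then, is the barrier at each level, and how far apart do the levels stand for this one saddle point? For the numbers ahead, here the level is B3LYP-D3(BJ)/def2-SVP in the gas phase, energies are told in electronic energy and a barrier is measured from the reactant at its lowest located minimum, save where something else is named. At the level of the geometries themselves, the calculation has a barrier of 13.3 kcal/mol at B3LYP-D3(BJ)/def2-SVP in the gas phase, in electronic energy, above the reactant at its lowest located minimum. We turn to the first single point, which brings a barrier of 21.4 kcal/mol at M06-2X/6-31G(d)//B3LYP-D3(BJ)/def2-SVP in the gas phase, in electronic energy, above the reactant at its lowest located minimum. Keeping that name for the method and changing the basis set, we write down a barrier of 26.0 kcal/mol at M06-2X/def2-TZVP//B3LYP-D3(BJ)/def2-SVP in the gas phase, in electronic energy, above the reactant at its lowest located minimum. With another functional on the board comes a barrier of 24.0 kcal/mol at PBE0-D3(BJ)/def2-TZVP//B3LYP-D3(BJ)/def2-SVP in the gas phase, in electronic energy, above the reactant at its lowest located minimum.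

Now the other end of the step: where does the product lie against the reactant at these levels? We begin again with the level of the geometries, at a reaction energy of -4.8 kcal/mol at B3LYP-D3(BJ)/def2-SVP in the gas phase, in electronic energy, between the reactant and the product, each at its lowest located minimum. The first single point gives a reaction energy of -7.3 kcal/mol at M06-2X/6-31G(d)//B3LYP-D3(BJ)/def2-SVP in the gas phase, in electronic energy, between the reactant and the product, each at its lowest located minimum. Its partner on the other basis set gives a reaction energy of 2.3 kcal/mol at M06-2X/def2-TZVP//B3LYP-D3(BJ)/def2-SVP in the gas phase, in electronic energy, between the reactant and the product, each at its lowest located minimum. The remaining level gives a reaction energy of 8.7 kcal/mol at PBE0-D3(BJ)/def2-TZVP//B3LYP-D3(BJ)/def2-SVP in the gas phase, in electronic energy, between the reactant and the product, each at its lowest located minimum.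

We return to the barrier and write each shift beside its level, in the same order. For the first single point, with B3LYP-D3(BJ)/def2-SVP as the reference, M06-2X/6-31G(d)//B3LYP-D3(BJ)/def2-SVP gives a barrier, counted from the reactant at its lowest located minimum, that is 8.1 kcal/mol higher, in electronic energy in the gas phase. Moving along the board, with B3LYP-D3(BJ)/def2-SVP as the reference, M06-2X/def2-TZVP//B3LYP-D3(BJ)/def2-SVP gives a barrier, counted from the reactant at its lowest located minimum, that is 12.7 kcal/mol higher, in electronic energy in the gas phase. At the end of the row, with B3LYP-D3(BJ)/def2-SVP as the reference, PBE0-D3(BJ)/def2-TZVP//B3LYP-D3(BJ)/def2-SVP gives a barrier, counted from the reactant at its lowest located minimum, that is 10.7 kcal/mol higher, in electronic energy in the gas phase.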